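Which bonds change in this step, you ask? Start from the step itself, a nickel alkyl complex turning into a nickel hydride complex: `[Ni:1]([CH2:2][CH2:5]c1ccc(c(n1)Nc1ccc(cc1)Cl)[N+](=O)[O-])([Cl:3])<-[P:4](C1CCCCC1)(C1CCCCC1)C1CCCCC1>>[NiH:1]<-1([Cl:3])(<-[P:4](C2CCCCC2)(C2CCCCC2)C2CCCCC2)<-[CH:5](c2nc(c(cc2)[N+]([O-])=O)Nc2ccc(Cl)cc2)=[CH2:2]1`. As drawn, Ni1-H5 forms, and C5-H5 breaks; C5 joins Ni1 as part of the bound alkene. What happens here is a beta-hydride elimination at nickel. The rest of the organic part rides along: C5 carries a pyridine ring, that ring carries a nitro group, and on the neighbouring ring carbon an amino nitrogen links it to a chlorophenyl ring. These groups stay out of the bond changes and keep their places from start to end. OrbMol v2 (a neural network potential) yielded geometries and energies. Now look at the metal. At the start Ni1 bears tricyclohexylphosphine and chloride. The third partner is C2, a methylene carbon, and C2-C5 is the link that ties the metal to the carbon bearing the pyridine. Is C2 the only carbon the metal touches at the start, and where does H5 stand? Though it is not drawn, at the start H5 and C5 are already held by Ni1, an agostic contact. Put that contact into numbers. In the reactant form Ni1-C5 stands at 2.07 Å, and in the reactant form C5-H5 stands at 1.24 Å. The angle C5-H5-Ni1 is 93° in the reactant form. What does the drawing leave open about where each ligand stands on the metal? At the start C2 stands across Ni1 from P4, at the end the former H5 from Cl3; forms with the ligands rearranged were not computed. Follow H5 on its way to the metal. Ni1-H5 stands at 1.44 Å at the saddle, against 1.59 Å in the reactant form and 1.43 Å in the product form. No length is given for C5-H5 at the saddle, where the method is less sure. Now turn to the carbon frame, where the alkene takes shape. C2-C5 runs from 1.47 Å through 1.39 Å at the saddle point to 1.36 Å, and in the reactant form Ni1-C2 is 1.89 Å, at the saddle point 2.02 Å. The other ligands move along with it. Ni1-P4 is 2.26 Å in the reactant form, 2.20 Å at the saddle and 2.16 Å in the product form, and in the reactant form Ni1-Cl3 is 2.17 Å, at the saddle point 2.21 Å, in the product form 2.24 Å. With the shape read, turn to the energies. OrbMol v2 aims to copy ωB97M-V/def2-TZVPD, and a small network taught at this level on similar steps corrected its electronic energies. And which spin state does the calculation assume? The complex was taken as a singlet throughout. The zero is the starting minimum, in gas-phase electronic energy. Going forward, the step must climb a 2.8 kcal/mol barrier. The barrier belongs to one initial conformer. Now compare the two ends of the step. The second minimum sits 1.7 kcal/mol above the first. What does that leave for the way back, and how firm is it? One barrier of the step, forward or back, lies near the error of the method. And what of the hydrogen in motion? Zero-point energy is left out of the electronic energies, and a hydrogen moves in this step, and with zero-point energy the reverse barrier lies under one kcal/mol.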